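The step is `COC(=O)[C:1]1=[CH:3][C@@H:7]2[C@@H](CO)[C@H](C)[C@H:2]1[O:5][C:9]2=O>>COC(=O)[C:1]1=[CH:2][C@@H](C)[C@H](CO)[CH:7]=[CH:3]1.O=[C:9]=[O:5]`, and its reacting atoms can be read from the drawing. C1 carries the ester group and is doubly bonded to C3. C2 carries O5, while C7 carries the carbonyl carbon C9, so a lactone bridge spans the six-membered carbocycle. The ring carbon next to C2 bears a methyl group, and the ring carbon next to C7 bears a hydroxymethyl group. Two bonds break, C2-O5 and C7-C9. C1-C2 and C7-C3 rise to double bonds, and C3-C1 drops to a single bond. As drawn, from left to right, this step is a retro-Diels-Alder loss of carbon dioxide from the bicyclic adduct of a 2-pyrone and an alkene.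

From the structures the forecaster reasoned that both bonds would lengthen in one motion with six electrons cycling. It reasoned that no intermediate would be needed. The forecaster thought that the departing molecule would already have part of its second carbon-oxygen double bond at the saddle point, and that this should lower the barrier. The ester group would gain conjugation with the new diene, and that gain should help a little. The barrier should then be that of an ordinary fragmentation. For the whole step, the forecaster reasoned that two single bonds would be traded for a carbon-carbon pi bond and the very strong second pi bond of the departing molecule. It expected conjugation to add to that, and it expected a clearly downhill step in electronic energy.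

How high is the saddle point? Barriers are counted from the reactant at its lowest located minimum; unless something else is named they are given in electronic energy, in the gas phase, at ωB97M-V/def2-TZVP//B3LYP-D3(BJ)/def2-SVP. The calculation places the step at a 38.1 kcal/mol barrier in electronic energy above the reactant at its lowest located minimum at ωB97M-V/def2-TZVP//B3LYP-D3(BJ)/def2-SVP in the gas phase. The blind forecast of 32.0 kcal/mol for the barrier in electronic energy above the reactant at its lowest located minimum at ωB97M-V/def2-TZVP//B3LYP-D3(BJ)/def2-SVP in the gas phase came out 6.1 kcal/mol too low.

The kind of energy comes next. Zero-point energy brings a 35.7 kcal/mol barrier in electronic energy with zero-point energy above the reactant at its lowest located minimum at ωB97M-V/def2-TZVP//B3LYP-D3(BJ)/def2-SVP in the gas phase. Enthalpy brings a 36.0 kcal/mol barrier in enthalpy above the reactant at its lowest located minimum at ωB97M-V/def2-TZVP//B3LYP-D3(BJ)/def2-SVP in the gas phase. The low-mode treatment yields a 35.4 kcal/mol barrier in free energy (low modes after Grimme, 1 atm) above the reactant at its lowest located minimum at ωB97M-V/def2-TZVP//B3LYP-D3(BJ)/def2-SVP in the gas phase. The standard state of a free energy names the reference at which each species is taken to stand, and for a dissolved species that reference is a fixed concentration. The other standard state yields a 35.4 kcal/mol barrier in free energy (low modes after Grimme, 1 M) above the reactant at its lowest located minimum at ωB97M-V/def2-TZVP//B3LYP-D3(BJ)/def2-SVP in the gas phase.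

The level of theory is the next variable. On the geometries optimised at B3LYP-D3(BJ)/def2-SVP, the saddle point's and those of the minima on both sides, the barrier in electronic energy above the reactant at its lowest located minimum in the gas phase comes to 32.1 kcal/mol at B3LYP-D3(BJ)/def2-SVP, 31.2 kcal/mol at B3LYP/6-31G(d), 35.7 kcal/mol at ωB97X-D/6-311+G(d,p), 36.6 kcal/mol at ωB97X-D/def2-TZVP and 38.1 kcal/mol at ωB97M-V/def2-TZVP.

Continuum solvent models come last. Going from the gas phase to the SMD (solvation model based on density) continuum model of toluene at B3LYP-D3(BJ)/def2-SVP, in electronic energy, moves the barrier, counted from the reactant at its lowest located minimum, by 0.4 kcal/mol, which counts as about the same. Going from the gas phase to the SMD (solvation model based on density) continuum model of acetonitrile at B3LYP-D3(BJ)/def2-SVP, in electronic energy, moves the barrier, counted from the reactant at its lowest located minimum, by 0.7 kcal/mol, which counts as about the same.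

The path leads on to its products. The two ends show a reaction energy in electronic energy between the minima at the two ends of the path at ωB97M-V/def2-TZVP//B3LYP-D3(BJ)/def2-SVP in the gas phase that comes to -1.6 kcal/mol. Full separation brings a reaction energy in electronic energy between the separate, relaxed molecules of the two sides at ωB97M-V/def2-TZVP//B3LYP-D3(BJ)/def2-SVP in the gas phase that comes to 1.0 kcal/mol. The blind forecast of -16.0 kcal/mol for the reaction energy in electronic energy between the separate, relaxed molecules of the two sides at ωB97M-V/def2-TZVP//B3LYP-D3(BJ)/def2-SVP in the gas phase came out 17.0 kcal/mol too low.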